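The bonds that have to be made and broken are named by the atom labels in `CCC(=O)[C:5]1=[C:3](C(F)(F)F)[O:9][C:4](=[O:1])[C:2]1=[O:8]>>CCC(=O)[C:5]([C:3](C(F)(F)F)=[O:9])=[C:2]=[O:8].[C-:4]#[O+:1]`. The step drawn here, read from left to right, is a loss of carbon monoxide from a furan-2,3-dione to an alpha-oxoketene. Two bonds break, O9-C4 and C4-C2, and both end at C4, the ring carbon that carries O1. The reactant, `CCC(=O)[C:5]1=[C:3](C(F)(F)F)[O:9][C:4](=[O:1])[C:2]1=[O:8]`, is a five-membered ring of C5, C3, O9, C4 and C2, with O9 as its one ring oxygen and C4 and C2 as two adjacent carbonyl carbons. Breaking both bonds takes C4 and O1 out of the ring as one diatomic molecule, `[C-:4]#[O+:1]`, carbon monoxide, drawn with a formal negative charge on C4 and a formal positive charge on O1. C4-O1 is a double bond in the ring and is drawn as a triple bond in that molecule. The four remaining ring atoms, C5, C3, O9 and C2, belong to an open chain in the other product, `CCC(=O)[C:5](=[C:2]=[O:8])[C:3](=[O:9])C(F)(F)F`. No bond appears between atoms that were apart in the reactant: every new multiple bond lies between atoms already joined. O9 is a ring oxygen on the left and a carbonyl oxygen on the right: O9-C3 rises to a double bond. C5-C3 drops to a single bond. C2-C5 rises to a double bond, and C5, C2 and O8 are the ketene unit of the product. At the reacting atoms, C5 carries a propanoyl group and C3 a trifluoromethyl group. Both reaction energies are taken between the separate, relaxed molecules of the two sides, the reactant side's energy being taken off the product side's; in this class one molecule becomes two; the geometries, the harmonic frequencies and the energies all come from one level, B3LYP-D3(BJ)/def2-SVP in the gas phase; 298.15 K, every species an ideal gas at 1 atm. This step has an electronic reaction energy of 12.6 kcal/mol; in free energy it stands at -2.5 kcal/mol: a correction of -15.1 kcal/mol. One molecule ends as two, so vibration has turned into free motion: the entropy term alone comes to -12.7 kcal/mol; the rest of the correction, -2.4 kcal/mol, is zero-point energy and thermal enthalpy. Across all classes, over 8,144 computed steps in which one molecule becomes two (none larger than 24 non-hydrogen atoms), the corrections centre on a median of -15.1 kcal/mol, with four in five between -17.1 kcal/mol and -13.3 kcal/mol; for a similar step of a class not counted here: take 15.1 kcal/mol off its electronic reaction energy; margin 2.0 kcal/mol. That margin comes from the steps counted, most of which lose a small molecule, and does not hold for every class: many steps that split a molecule take off about 18 kcal/mol. In this one class 350 steps are counted: median correction -15.7 kcal/mol, four fifths of them between -16.2 kcal/mol and -14.9 kcal/mol; this step lies inside that range. The class's rule gives a further step's reaction energy in free energy as its electronic reaction energy less 15.7 kcal/mol, give or take 0.8 kcal/mol, that range's farthest reach from its median; neither margin says how accurate a reaction energy is at this level: each measures the spread of the correction. On this step the rule by the count of molecules gives -2.5 kcal/mol, which is the computed value to the tenth. The class's rule yields 12.6 kcal/mol less 15.7 kcal/mol, that is -3.1 kcal/mol, and leaves 0.6 kcal/mol to the computed -2.5 kcal/mol: inside the class's margin of 0.8 kcal/mol; of the two the rule by the count of molecules lands nearer. This step's electronic reaction energy is better taken from ωB97M-V/def2-TZVP, which on the same geometries gives +4.6 kcal/mol.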